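`CC(=O)[N-:3]/[N+:9](C)=[N:4]/C(F)(F)F.Cl[C:6]#[CH:2]>>CC(=O)[N:3]1[N:9](C)[N:4](C(F)(F)F)[CH:2]=[C:6]1Cl`

`CC(=O)[N-:3]/[N+:9](C)=[N:4]/C(F)(F)F.N#CC[C:6]#[CH:2]>>CC(=O)[N:3]1[N:9](C)[N:4](C(F)(F)F)[CH:2]=[C:6]1CC#N`

Read from left to right, both reactions drawn here are of one class: each is a 1,3-dipolar cycloaddition of an azimine to an alkyne.

The chloro member and the cyanomethyl member start from one and the same azimine. It is a chain of three nitrogens: N3 carries the acetyl group and the negative charge, the central N9 carries a methyl group and the positive charge, and N4 at the other end carries a trifluoromethyl group. N9 is double bonded to N4. The partner in each case is a terminal alkyne, with a hydrogen on C2 and the varied group on C6. In both reactions two new bonds form: N4-C2 and N3-C6. As drawn, no bond breaks. N4-N9 drops to a single bond, and C2-C6 goes from a triple bond in the alkyne to a double bond in the product. The one change between the members sits on C6, an atom that takes one of the new bonds. In the chloro member a chlorine is bonded straight to C6. In the cyanomethyl member C6 carries a methylene carbon, and that carbon carries the cyano group. Each product is a neutral five-membered ring of N3, N9, N4, C2 and C6, with the three nitrogens in a row. The acetyl, methyl and trifluoromethyl groups stay on their nitrogens, C2 keeps its hydrogen, and C6 keeps the varied group.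

No structure is optimised anew in the solvent model: the geometries are the gas-phase ones; all barriers here are electronic energies from one level, B3LYP-D3(BJ)/def2-SVP; either member's barrier starts from the separated molecules; two barriers that lie 1.0 kcal/mol or less apart count as too close to call.

In the gas phase one finds a barrier of 9.9 kcal/mol for the chloro member and of 3.5 kcal/mol for the cyanomethyl member; the cyanomethyl member's is the lower by 6.4 kcal/mol.

The chloro member's barrier stands at 12.3 kcal/mol and the cyanomethyl member's at 8.5 kcal/mol in a conductor-like polarizable continuum model of acetonitrile; the cyanomethyl member's is the lower by 3.8 kcal/mol.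

Set against the gas phase, the conductor-like model of acetonitrile moves the chloro member's barrier by +2.4 kcal/mol and the cyanomethyl member's by +5.0 kcal/mol; taken as the cyanomethyl member's barrier less the chloro member's, the gap is -6.4 kcal/mol in the gas phase and -3.8 kcal/mol in the conductor-like model of acetonitrile, a move of 2.6 kcal/mol.

Over 354 counted pairs, made of 297 reactions of this class, a gap moves by 1.1 kcal/mol in the median where a barrier moves by 3.7 kcal/mol (sizes alone), and by 2.1 kcal/mol or less in eight pairs of ten; taken over the 213 pairs whose gap is called in the gas phase: the same order in the conductor-like model of acetonitrile in 173, the other order in 2, too close to call in 38; the class's count takes in this pair too.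

Should a further pair of this class come up, the gap in the gas phase stands for the gap in the conductor-like model of acetonitrile, give or take 2.1 kcal/mol in eight cases of ten; against a gap's 1.1 kcal/mol, a barrier's own median move is 3.7 kcal/mol: twice as much or more; the 2.1 kcal/mol comes from the spread of the gaps' moves and says nothing of the error of the continuum model.

Here the gap moves by 2.6 kcal/mol, which is beyond the allowance of 2.1 kcal/mol; and the order stands: the lower barrier is the cyanomethyl member's in the gas phase and in the conductor-like model of acetonitrile.

How often such an estimate holds was counted on some computed cases of the class; for further cases it may hold less often.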